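The reactant `C[c:2]1[n:1][c:3](N)[c:8](C)[n:4]1C` is a five-membered ring holding two nitrogens. C2 carries a methyl group and lies between N1 and N4. N4 bears a methyl group of its own. C3 carries the amino group, and its ring neighbour C8 carries another methyl group.

Which bonds have to change to reach `C/N=C(\C)C1(N)N=C1C`? In the labelled form, `C[c:2]1[n:1][c:3](N)[c:8](C)[n:4]1C>>C[C:2]1=[N:1][C:3]1(N)/[C:8](C)=[N:4]/C`, the bond C3-C2 forms across the ring and N4-C2 breaks. The product therefore has a three-membered ring of C2, N1 and C3. C3 keeps its amino group and now holds the chain C8 and N4 outside that small ring, each still with its methyl group.

What does the drawing show for the remaining bonds? C3-C8 drops to a single bond, while N4-C8 rises to a double bond. C2 and N1 are drawn with a double bond in the small ring.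

How are the energies of this step counted? Throughout, barriers are counted from the minimum at the reactant end of the path; unless something else is named they are given in electronic energy, in the gas phase, at B3LYP-D3(BJ)/def2-SVP. The saddle point and the minima on both sides were optimised at that level, and the other levels are single points on those structures.

How high is the climb at the geometry's own level? The calculation finds a barrier of 99.7 kcal/mol in electronic energy above the minimum at the reactant end of the path at B3LYP-D3(BJ)/def2-SVP in the gas phase. The ends of the path are separated by a 60.0 kcal/mol reaction energy in electronic energy between the minima at the two ends of the path at B3LYP-D3(BJ)/def2-SVP in the gas phase.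

What does the level with the dispersion term left out give? Here comes a barrier of 99.4 kcal/mol in electronic energy above the minimum at the reactant end of the path at B3LYP/def2-SVP//B3LYP-D3(BJ)/def2-SVP in the gas phase. Against the geometry's own level, going from B3LYP-D3(BJ)/def2-SVP to B3LYP/def2-SVP//B3LYP-D3(BJ)/def2-SVP, in electronic energy in the gas phase, moves the barrier, counted from the minimum at the reactant end of the path, by 0.3 kcal/mol, which counts as about the same. For the two ends this level has a 59.6 kcal/mol reaction energy in electronic energy between the minima at the two ends of the path at B3LYP/def2-SVP//B3LYP-D3(BJ)/def2-SVP in the gas phase.

What does the remaining level give, with another functional and another basis set? The single points yield a barrier of 99.9 kcal/mol in electronic energy above the minimum at the reactant end of the path at ωB97M-V/def2-TZVP//B3LYP-D3(BJ)/def2-SVP in the gas phase. The two ends are then set apart by a 55.5 kcal/mol reaction energy in electronic energy between the minima at the two ends of the path at ωB97M-V/def2-TZVP//B3LYP-D3(BJ)/def2-SVP in the gas phase. As for the shift of the barrier, going from B3LYP-D3(BJ)/def2-SVP to ωB97M-V/def2-TZVP//B3LYP-D3(BJ)/def2-SVP, in electronic energy in the gas phase, moves the barrier, counted from the minimum at the reactant end of the path, by 0.2 kcal/mol, which counts as about the same.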